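Question: how does the hydroxy-substituted cyclic carbonate `O=C1OCC(O)O1` split into `O=CO` and `O=C1CO1`, where does the transition state lie on the path, and how high is the barrier?

The labelled reactant is `O=[C:8]1O[CH2:3][CH:9](O)[O:6]1`. It is a ring of five atoms. C8 is the carbonyl carbon, joined to two ring oxygens, one of which is O6. C9 sits next to O6 and carries a hydroxyl group and one hydrogen. C3 is the methylene carbon, bonded to C9 on one side and to the unlabelled ring oxygen on the other. To reach the products, C8-O6 breaks and C9-C3 breaks, which sets free C9 with its hydroxyl group and O6 as one fragment. In that fragment C9-O6 rises to a double bond. C3-C8 forms, so C3, C8 and the remaining ring oxygen close a ring of three atoms that keeps the carbonyl oxygen. The four reacting atoms C3, C8, O6 and C9 form a ring of four atoms at the transition state.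

The forecaster reasoned that a stretching C8-O6 would let O6 push lone-pair density toward C9. It reasoned that this pull would weaken C9-C3 and would leave C8 as the acceptor for C3. C8-O6 was therefore expected to change before C3-C8. The forecaster argued that a small product ring is being built while a stable carbonate is destroyed, so the transition state should come late. The forecaster thought that bond changes out of step should give the path two stages through its one transition state. For the same reasons it expected the barrier to be high.

Two conventions come before the numbers: bond orders are Wiberg bond orders in the IAO basis, and barriers are counted from the minimum at the reactant end of the path; unless something else is named they are given in electronic energy, in the gas phase, at B3LYP-D3(BJ)/def2-SVP.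

Now along the path, from the reactant end. The things to look at near the start of the stretch are the distance across the ring from C3 to C8 and the two ring bonds that have to go: at 2% of the stretch of the path in which the bonds change the electronic energy at B3LYP-D3(BJ)/def2-SVP in the gas phase is 39.8 kcal/mol above the minimum at the reactant end of the path, with C3-C8 at 2.08 Å (bond order 0.03), C9-C3 at 1.68 Å (0.89), C8-O6 at 1.38 Å (0.95).

Where is the top of the path? In the calculation, the transition state comes at 61% of the stretch of the path in which the bonds change. At that place the migrating carbon C3 stands between its old partner and its new one: at 61% of the stretch of the path in which the bonds change the electronic energy at B3LYP-D3(BJ)/def2-SVP in the gas phase is 94.2 kcal/mol above the minimum at the reactant end of the path, with C3-C8 at 1.75 Å (bond order 0.47), C9-C3 at 2.33 Å (0.23), C8-O6 at 1.67 Å (0.51). How do the three bonds compare there? The bond orders say that C9-C3 is further along than C3-C8 at the transition state, and C8-O6 and C3-C8 are about equally far along at the transition state. On the sequence of the carbon-oxygen cleavage and the ring closure, the blind forecast that C8-O6 would change before C3-C8 along the path stays open: the calculation does not settle it. As to the location of the saddle point, the forecast that the transition state would be late does not hold: judged by how far the bond changes have come, the transition state is central. The forecast that the path would run in two stages does not hold: the path has a single stage.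

Next, look at the product end, where the question is whether the two fragments are already recognisable: at 97% of the stretch of the path in which the bonds change the electronic energy at B3LYP-D3(BJ)/def2-SVP in the gas phase is 65.0 kcal/mol above the minimum at the reactant end of the path, with C3-C8 at 1.49 Å (bond order 0.90), C9-C3 at 2.57 Å (0.01), C8-O6 at 2.08 Å (0.10).

What remains is the height of the climb. The path itself has a barrier in electronic energy above the minimum at the reactant end of the path at B3LYP-D3(BJ)/def2-SVP in the gas phase that comes to 94.2 kcal/mol. A single-point energy on the same geometries yields a barrier in electronic energy above the minimum at the reactant end of the path at ωB97M-V/def2-TZVP//B3LYP-D3(BJ)/def2-SVP in the gas phase that comes to 96.4 kcal/mol. For the size of this barrier, the blind forecast of 68.0 kcal/mol for the barrier in electronic energy above the minimum at the reactant end of the path at B3LYP-D3(BJ)/def2-SVP in the gas phase lies 26.2 kcal/mol under the calculated value.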